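Which bonds change in `N#Cc1cccc([C@H:8]([C:9]#[CH:4])[O:3][CH:2]=[CH2:5])c1>>N#Cc1cccc([CH:8]=[C:9]=[CH:4][CH2:5][CH:2]=[O:3])c1`, and how high is the barrier to that change?

Start with the bonds that have to be made and broken: C5-C4 forms and O3-C8 breaks. Now look at where those atoms sit in the reactant, `[CH:4]#[C:9][C@H:8]([O:3][CH:2]=[CH2:5])c1cccc(C#N)c1`. O3 is an ether oxygen with two carbon neighbours. On one side stands C2, which carries a double bond to the methylene end C5: that is the vinyl group. On the other side stands C8, a stereocentre that holds one hydrogen, the aryl ring and C9, and C9 is joined by a triple bond to the terminal carbon C4. Read along the skeleton and you get an unbranched chain: C5, C2, O3, C8, C9, C4. The atoms that must bond are the two ends of that chain, and the bond that must break lies in its middle.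

Next, count what this does to the other bonds. O3 parts from C8 and stays on C2, so C2-O3 rises to a double bond. C5 takes up its new partner C4, and C5-C2 drops to a single bond. At the other end of the chain, C8-C9 rises to a double bond and C9-C4 drops to a double bond. These changes belong to the same step, a Claisen rearrangement, and at the saddle point the reacting atoms form a ring of six atoms.

The product, `N#Cc1cccc([CH:8]=[C:9]=[CH:4][CH2:5][CH:2]=[O:3])c1`, can be read off directly. C2 and O3 are now an aldehyde, C5 is a methylene group between that aldehyde and C4, and C4, C9 and C8 make up an allene with C9 as its middle carbon. C8 still holds the aryl ring and one hydrogen, and the stereocentre as drawn is gone. The cyano group stands meta to C8 on the ring in both structures, and no bond of the ring or of the cyano group changes.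

So how high is this step?

Energies are electronic, at B3LYP-D3(BJ)/def2-SVP; the barrier is counted from the minimum at the reactant end of the path; each number in a solvent rests on single points at the gas-phase geometries and is set against the gas phase; 0.5 kcal/mol or less counts as about the same.

The calculation finds a barrier of 23.1 kcal/mol in the gas phase for this rearrangement.

For acetonitrile, the conductor-like model lowers the barrier by 0.6 kcal/mol; SMD lowers it by 1.0 kcal/mol.

For toluene, the conductor-like model lowers the barrier by 0.3 kcal/mol; SMD lowers it by 1.0 kcal/mol: the first counts as about the same as in the gas phase.

Acetonitrile and toluene leave the barrier about where the other does, 0.3 kcal/mol apart, both in the conductor-like model.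

The charges are IAO charges.

The labelled atoms are C5, C2, O3, C8, C9 and C4 of the chain as drawn: at them C5-C4 forms, O3-C8 breaks, C2-O3 rises to a double bond, C5-C2 drops to a single bond, C8-C9 rises to a double bond and C9-C4 drops to a double bond.

Signs aside, the labelled atoms bear about as much charge at the transition state as at the reactant end of the path.

In every 100 steps computed alike whose labelled atoms bear about as much charge, signs aside, at the transition state, acetonitrile in the conductor-like model lowers the barrier in 55, raises it in 12 and leaves it about the same in 33: this step belongs to the 55 with the lower barrier; in SMD acetonitrile lowers this step's barrier.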